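`C/[CH:4]=[C:8](\C)[C:2](=O)[O:7]N>>C[CH:4]([O:7]N)[C:8](C)=[C:2]=O` is the first reaction and `O1[C@@H]2[C@H]1[C@@H:12]1[O:5][C@H:3]21>>O1[C@@H]2[C@H]1[CH2:12][O+:5]=[C-:3]2` is the second reaction. Each starts from a single molecule, and each is drawn with a single product.

The molecule that goes into the first reaction is `C/[CH:4]=[C:8](\C)[C:2](=O)[O:7]N`. The carbonyl carbon C2 has three neighbours: the carbonyl oxygen, the single-bonded oxygen O7, and the alkene carbon C8. O7 is bonded on its other side to an amino group, which gives the molecule a nitrogen-oxygen bond. C8 bears a methyl group and is joined by a double bond to C4. C4 bears one hydrogen and a second methyl group.

Four bonds take part. C4-O7 forms and C2-O7 breaks: the oxygen, with its amino group attached, leaves the carbonyl carbon and lands on the other end of the alkene. C8-C4 drops to a single bond, and C2-C8 rises to a double bond. The atoms C2, C8, C4 and O7 are linked in a row in the reactant, and the new bond between the ends of the row closes them into a ring of four atoms at the saddle point.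

The product is `C[CH:4]([O:7]N)[C:8](C)=[C:2]=O`. C2 now holds two double bonds, one to its oxygen and one to C8, which is the grouping of a ketene. C4 has become a saturated carbon with four single bonds: to hydrogen, to methyl, to C8 and to O7. The nitrogen-oxygen bond, both methyl groups and every bond to hydrogen stand in the product where they stood in the reactant.

Each barrier is counted from the minimum at the reactant end of the path; all stand at ωB97M-V/def2-TZVP on geometries from B3LYP-D3(BJ)/def2-SVP in the gas phase. Zero-point and thermal terms come from a frequency calculation at B3LYP-D3(BJ)/def2-SVP, at 298.15 K. For the first reaction, in kcal/mol: 56.2 in electronic energy, 54.7 with zero-point energy, 54.3 as an enthalpy, 55.7 as a free energy (harmonic, 1 atm), 55.4 as a free energy (low modes after Grimme, 1 M).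

The second reaction starts from `O1[C@@H]2[C@H]1[C@@H:12]1[O:5][C@H:3]21`. Its core is a ring of four carbon atoms, each bearing one hydrogen. Two oxygen atoms bridge opposite edges of that ring, and each closes a three-membered ether ring, an epoxide. The molecule has three fused rings and holds carbon, hydrogen and oxygen alone. The named atoms belong to one of the epoxides: C3 and C12 are its carbons, O5 is its oxygen, and H3 is the hydrogen on C3.

Two bonds break and one forms. C3-C12 breaks; it is the edge shared by the epoxide and the carbon ring, and both rings open with it. C3-H3 breaks and C12-H3 forms: the hydrogen passes from one carbon to its neighbour. O5-C3 rises to a double bond.

The product is `O1[C@@H]2[C@H]1[CH2:12][O+:5]=[C-:3]2`. O5 stays bonded to C12 and to C3, and with the two unlabelled carbons these atoms now make up a five-membered ring. C12 carries two hydrogens. C3 carries none; it is drawn with a formal negative charge, and O5 with a formal positive one. The other epoxide is untouched and is fused to the new ring.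

For the second reaction, in kcal/mol: 55.9 in electronic energy, 53.0 with zero-point energy, 52.9 as an enthalpy, 52.6 as a free energy (harmonic, 1 atm), 52.6 as a free energy (low modes after Grimme, 1 M). Moving the standard state from 1 atm to 1 M leaves both free-energy barriers as they are: in each reaction one species goes in and one saddle point comes out. The low modes' treatment after Grimme moves the first reaction's barrier by -0.3 and the second's by 0.0 kcal/mol in the last step, apart from the standard state.

Read off the drawings, the two have some things in common. Both are rearrangements inside one molecule, both move a group from one atom to another, and both end with a double bond that was absent at the start. The differences are many. The first reaction begins from an open chain with nitrogen in it and ends as an open chain; the second begins from three fused rings and ends with two. The group that moves is an oxygen with its amino group in the first reaction and a lone hydrogen atom in the second. The first product is drawn free of formal charges, the second with a pair of them. A carbon-carbon bond is cut in the second reaction, while in the first both carbon-carbon bonds among the reacting atoms remain, with changed order.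

On the count of molecules and on the part of hydrogen, in the second reaction a hydrogen is among the atoms whose bonds form or break, in the first reaction none is; both start from one molecule and end as one.

For the hydrogen shift and the oxygen shift in turn, adding zero-point energy moves the second reaction's barrier by -2.9 and the first reaction's by -1.5 kcal/mol: the second reaction's step is the lower by 1.4 kcal/mol. Nine bonds to hydrogen can be counted in the drawing of the aminooxy ester and four in the molecule with two epoxides: above 2,500 cm-1 the first reaction has nine modes in the reactant and nine at the saddle point, the second four and three; in both the first count equals the number of bonds to hydrogen atoms. With a hydrogen on its way between two carbons in one case and all hydrogens in place in the other, of the two zero-point steps the modes above 2,500 cm-1 give -0.4 in the first reaction and -4.6 kcal/mol in the second, 4.2 kcal/mol apart, the lower in the second reaction; all other modes together give -1.1 in the first and +1.7 kcal/mol in the second. Across pairs of reactions chosen like these two, the zero-point step is the lower where a hydrogen is among the atoms whose bonds form or break, as in 79 of 100 pairs of this kind. The modes above 2,500 cm-1 are the stretches of the bonds to hydrogen; in the second reaction the one such bond that breaks has no stretch of that kind at the saddle point: it has become the motion over the barrier, which carries no zero-point energy: so the second reaction's barrier with zero-point energy falls.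

Among rearrangements of one molecule that pass through a ring of four, -1.5 kcal/mol is the first reaction's zero-point step; the 2,894 reactions from one molecule with no hydrogen among the atoms whose bonds form or break, whose changing bonds close a ring of four, have a median of -1.9, with the first tenth at -3.3 and the last at -0.8 kcal/mol: it lies between the two tenths. Placed next to other shifts of a hydrogen between carbons, the second reaction's zero-point step, -2.9 kcal/mol, lies between the first and the last tenth of the 830 reactions from one molecule, where a hydrogen goes from carbon to carbon: median -3.7, first and last tenth -5.2 and -2.7 kcal/mol.

Setting the ketene-forming shift against the ring-opening shift, in electronic energy the two barriers lie within 1.0 kcal/mol of each other; in free energy (low modes after Grimme, 1 M) the first reaction's is the higher by 2.8 kcal/mol.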